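Which bonds have to be made and broken in `C[CH3:7].O=[C:9]=[N:3]O>>C[CH2:7][C:9](=O)[NH:3]O`, and what is attached to the atoms that carry them?

In this step a carbon-carbon bond forms, a hydrogen-nitrogen bond forms, a carbon-hydrogen bond breaks and a carbon-nitrogen double bond becomes a single bond; the steps of its class, steps that start from two molecules, taken from a public data set and computed anew, all share this pattern of bonds between the same elements. The sorting looks at the changing bonds and at which of them share an atom, at nothing beyond in the molecules; the members hold up to 10 non-hydrogen atoms.

C7-C9 and H7-N3 are the two bonds to make, C7-H7 is the one to break, and N3-C9 drops to a single bond in the same step. One molecule, `C[CH3:7]`, is ethane: C7 is one of its two carbons, bonded to the other carbon, a methyl group, and to three hydrogens, of which H7 is the reacting one. The other molecule, `O=[C:9]=[N:3]O`, is a hydroxy isocyanate: C9 is its central carbon, doubly bonded to N3 on one side and to an oxygen on the other, and N3 bears a hydroxyl group. C7 has single bonds alone, while C9 has two double bonds and bears no hydrogen. At the saddle point C7, H7, N3 and C9 form a ring of four atoms. The product, `C[CH2:7][C:9](=O)[NH:3]O`, is a hydroxamic acid: the new C7-C9 bond joins an ethyl group to C9, now a carbonyl carbon, and N3 now bears the former H7, the hydroxyl group and C9.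

In this class two molecules meet at the saddle point; its barriers here are measured from the separated molecules, at B3LYP-D3(BJ)/def2-SVP, gas phase, on that level's own geometries and harmonic frequencies. A barrier with zero-point energy is the electronic barrier plus the change in the energy that vibrations retain at absolute zero. This step's barrier goes from 52.1 kcal/mol in electronic energy to 50.0 kcal/mol with zero-point energy: by -2.1 kcal/mol. -1.8 kcal/mol is the median correction over 75 of the class's steps, and -2.5 kcal/mol to -0.5 kcal/mol holds four in five of them; the step told here lies inside that range. Taking 1.8 kcal/mol off the electronic barrier of each of these steps gave the one with zero-point energy to within 1.3 kcal/mol in at least four cases in five: the margin to keep. 52.1 kcal/mol less 1.8 kcal/mol leaves 50.3 kcal/mol; computed: 50.0 kcal/mol; the gap, 0.3 kcal/mol, lies inside the margin.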